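Notes for later, one reaction step. Start at the reactant end, where both molecules stand as drawn, and the whole step is `CC[CH:6]=[N+:2]=[N-:1].CC[C:7]#[C:4]C>>CC[C@H:6]1[N:2]=[N:1][C:7](CC)=[C:4]1C`.

The step drawn here, read from left to right, is a 1,3-dipolar cycloaddition of a diazo compound to an alkyne.

Take the left side atom by atom. In `CC[CH:6]=[N+:2]=[N-:1]` the carbon C6 carries an ethyl group and one hydrogen and is drawn with a double bond to N2. N2 holds the formal positive charge and is doubly bonded to the terminal N1, which holds the formal negative charge. In `C[C:4]#[C:7]CC` C4 and C7 share a triple bond; C4 carries a methyl group and C7 an ethyl group, and neither of the two has a hydrogen.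

Now the right side. `CC[C:7]1=[C:4](C)[C@@H:6](CC)[N:2]=[N:1]1` is a ring of five atoms, with C6, N2, N1, C7 and C4 in that order around it. Two bonds form: C6-C4 and N1-C7. C6 and N1 are the two ends of the chain C6, N2, N1, and each of them is joined to one carbon of the former triple bond, so the ring closes. In the drawing C6-N2 drops to a single bond, and C4-C7, triple on the left, is a double bond on the right. In the ring C7 keeps its ethyl group and C4 its methyl group. C6 now bears hydrogen, ethyl, N2 and C4, and the formal charges are gone.

Conventions for everything below: unless something else is named, an energy here is an electronic energy at B3LYP-D3(BJ)/def2-SVP in the gas phase and a barrier is counted from the complex of the two partners. For the bonds, the bond orders are of Wiberg's kind, in the IAO basis and the charges are IAO charges.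

The path has a single stage.

Where does the transition state lie? The transition state comes at 31% of the stretch of the path in which the bonds change.

The atoms to watch are C6 with C4 and N1 with C7: once 31% of the stretch of the path in which the bonds change lies behind, the electronic energy at B3LYP-D3(BJ)/def2-SVP in the gas phase has come to 18.7 kcal/mol above the complex of the two partners; C6-C4 measures 2.28 Å (bond order 0.29), N1-C7 measures 2.32 Å (0.24).

How high does the path go? The calculation finds a barrier that comes to 18.7 kcal/mol above the complex of the two partners, in electronic energy at B3LYP-D3(BJ)/def2-SVP in the gas phase. Beside it stands a barrier that comes to 20.7 kcal/mol above the complex of the two partners, in electronic energy at ωB97M-V/def2-TZVP//B3LYP-D3(BJ)/def2-SVP in the gas phase.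

How far have the bond changes come at the transition state? Judged by how far the bond changes have come at the transition state, 26% on average (under 40% early, over 60% late), the transition state is early; the per cent of the stretch says where it lies on the way, which is another measure.

What do C6-C4 and N1-C7 look like at the close of the stretch? Once 100% of the stretch of the path in which the bonds change lies behind, the electronic energy at B3LYP-D3(BJ)/def2-SVP in the gas phase has come to 36.5 kcal/mol below the complex of the two partners; C6-C4 measures 1.56 Å (bond order 0.98), N1-C7 measures 1.54 Å (0.99).

At 100% of that stretch the path is not yet at its end: the energy there lies 12.2 kcal/mol above the minimum at the product end of the path. The calculation gives a reaction energy that comes to -48.7 kcal/mol between the minima at the two ends of the path, in electronic energy at B3LYP-D3(BJ)/def2-SVP in the gas phase.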